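`CC[c:6]1o[cH:1][cH:8][cH:4]1.C[C:9](C=O)=[CH2:3]`

Start with what stays the same in both reactions. The partner is `[CH2:3]=[C:9](C)C=O` each time, with C9 and C3 as its reacting carbons, and the furan ring takes it up at C6 and C1. Two bonds form, C6-C9 and C1-C3. C9-C3 drops to a single bond, C4-C8 rises to a double bond, and the ring oxygen ends up as a bridge between C6 and C1. You follow the exo approach in both cases, with the aldehyde's carbonyl group s-cis to the C9-C3 double bond.

What differs? One group, the one on C6: ethyl in `CC[c:6]1[cH:4][cH:8][cH:1]o1`, bromo in `Br[c:6]1[cH:4][cH:8][cH:1]o1`. Look at its position. The group sits directly on a carbon that gains a bond. What do you want to know now? How high is the barrier with each group? Which new bond answers to the change, the one at C6 or the one at C1? What charge does C6 carry on the way? And where does each reaction end?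

Barrier first. Unless something else is named, an energy here is an electronic energy at ωB97M-V/def2-TZVP on geometries from B3LYP-D3(BJ)/def2-SVP in the gas phase, and a barrier is counted from the separated molecules. The calculation finds that from the ethyl member to the bromo member the barrier in electronic energy above the separated molecules at ωB97M-V/def2-TZVP//B3LYP-D3(BJ)/def2-SVP in the gas phase goes up by 1.9 kcal/mol, from 20.8 kcal/mol to 22.7 kcal/mol.

Now look at each transition state, and judge for yourself what you see. The charges are IAO charges and the bond orders are of Wiberg's kind, in the IAO basis, at B3LYP-D3(BJ)/def2-SVP. Begin at the substituted carbon. How much of its change in bond order has C6-C9 made, and what of the charges on the other reacting carbons? The two members are about the same in the share of its change in bond order that C6-C9 has made, the charge on C1, the charge on C9 and the charge on C3, all at the transition state. And C6 itself, the carbon that carries the group? The charge on C6 at the transition state of the bromo member, 0.10 e, is more negative than that at the transition state of the ethyl member, 0.24 e.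

Then the other new bond. How far has C1-C3 come? C1-C3 has covered 64% of the way to its product bond order at the transition state of the ethyl member, and C1-C3 has covered 59% of the way to its product bond order at the transition state of the bromo member. Now set that bond beside C6-C9 within each member. C1-C3 is further along than C6-C9 at the transition state of the ethyl member, and at the transition state of the bromo member, C1-C3 is further along than C6-C9. Where on the path does each saddle point stand? The transition state is central in both members.

Where does each reaction end? The reaction energy in electronic energy between the separate, relaxed molecules of the two sides at ωB97M-V/def2-TZVP//B3LYP-D3(BJ)/def2-SVP in the gas phase for the ethyl member, -11.0 kcal/mol, is higher than that for the bromo member, -14.0 kcal/mol.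

Finally, go back to the barriers and take them from the method that supplied the geometries, and you can weigh for yourself how far the effect hangs on the method: the barrier in electronic energy above the separated molecules at B3LYP-D3(BJ)/def2-SVP in the gas phase for the ethyl member, 14.1 kcal/mol, is lower than that for the bromo member, 16.8 kcal/mol.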